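Notes to self on the hydroxyl shift in `[H]/N=C(N)\[C:1](O)=[CH:3]/[C:6](=[O:9])[OH:2]`, going to `[H]/N=C(/N)C(O)(O)C=C=O`.

Start with what sits where. C1 is an alkene carbon that carries a hydroxyl group and the amidine carbon. Its double-bond partner is C3, which bears one hydrogen. C3 is joined to C6, the carbon of the carboxylic acid group, with O9 as the carbonyl oxygen and O2 as the acid hydroxyl oxygen. With labels the whole step is `[H]/N=C(N)\[C:1](O)=[CH:3]/[C:6](=[O:9])[OH:2]>>[H]/N=C(/N)[C:1](O)([OH:2])[CH:3]=[C:6]=[O:9]`.

Reading reactant against product: C1-O2 forms and C6-O2 breaks, so the hydroxyl group moves from C6 over to C1 and takes its hydrogen along. C1-C3 drops to a single bond. C6-C3 rises to a double bond. C1 ends up with four single bonds, two of them to hydroxyl groups, and C3, C6 and O9 end up as a ketene unit. The reacting atoms C1, C3, C6 and O2 make a ring of four atoms at the transition state.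

Now what a forecaster working from the structures alone made of this. The forecaster reasoned that the reactant is conjugated from end to end and that the product gives this up at C1 while gaining a costly ketene. It therefore expected the step to run strongly uphill, and it expected a four-membered ring on top of that to make the barrier very high. The forecaster argued that the groups on C1 could support positive character there and that O9 could take up electron density, so the barrier should stay short of absurd. The forecaster inferred that the transition state should sit late, since the product was thought to lie high above the reactant. The forecaster pictured O2 having to stretch away from C6 so that it could reach C1, so the breaking bond should change ahead of the forming one. With one saddle and no intermediate, it expected one continuous stage.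

Conventions for everything below: energies are given in electronic energy at B3LYP-D3(BJ)/def2-SVP in the gas phase, unless something else is named, and a barrier is counted from the minimum at the reactant end of the path. Also, charges are IAO charges and bond orders are Wiberg bond orders in the IAO basis.

Walking the path from the reactant end, the thing to watch is the pair of bonds to O2. The calculation gives this picture of the way up: at 26% of the stretch of the path in which the bonds change the electronic energy at B3LYP-D3(BJ)/def2-SVP in the gas phase is 49.2 kcal/mol above the minimum at the reactant end of the path, with C1-O2 at 2.14 Å (bond order 0.16), C6-O2 at 1.50 Å (0.80).

Where is the top? According to the calculation, the transition state lies at 45% of the stretch of the path in which the bonds change. There the calculation finds a barrier of 54.7 kcal/mol in electronic energy above the minimum at the reactant end of the path at B3LYP-D3(BJ)/def2-SVP in the gas phase. On the same geometries the second level gives a barrier of 53.9 kcal/mol in electronic energy above the minimum at the reactant end of the path at ωB97M-V/def2-TZVP//B3LYP-D3(BJ)/def2-SVP in the gas phase. On the height: the blind forecast of 56.0 kcal/mol for the barrier in electronic energy above the minimum at the reactant end of the path at B3LYP-D3(BJ)/def2-SVP in the gas phase came out 1.3 kcal/mol too high, which counts as a hit. On the position: the blind forecast that the transition state would be late does not hold: judged by how far the bond changes have come, the transition state is central.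

How do the two bonds to O2 stand relative to each other? In the calculation C1-O2 reaches half of its change at 50% of the stretch of the path in which the bonds change, and C6-O2 reaches half of its change at 49% of that stretch. On the sequence: the blind forecast that C6-O2 would change before C1-O2 along the path does not hold: along the path C6-O2 and C1-O2 change together.

Next look at the far side of the saddle, again at O2 between its two carbons. The calculation places the system as follows: at 76% of the stretch of the path in which the bonds change the electronic energy at B3LYP-D3(BJ)/def2-SVP in the gas phase is 41.1 kcal/mol above the minimum at the reactant end of the path, with C1-O2 at 1.56 Å (bond order 0.79), C6-O2 at 1.99 Å (0.21).

On the shape of the path: the blind forecast that the path would run in one stage holds: the path has a single stage.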